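In `C=[CH:2][O:7]O.N[CH:1]=[O:9]>>C=[CH:2][O:9][CH:1](N)[O:7]O`, C1-O7 and O9-C2 have to be made and C2-O7 has to be broken: what barrier does this step carry, and what does the calculation give for it? This step is classed by the bonds that change in it: two carbon-oxygen bonds form, a carbon-oxygen bond breaks and a carbon-oxygen double bond becomes a single bond; the other members are steps that start from two molecules, taken from a public data set and computed anew, that share this pattern. For the class it counts which bonds change and which of them share an atom, nothing else in the molecules; no member has more than 10 non-hydrogen atoms. One molecule is vinyl hydroperoxide: C2 carries one hydrogen and a double bond to a methylene end, and a single bond joins it to O7, which carries the hydroxy oxygen of the peroxide unit. The other molecule is formamide: C1 carries a hydrogen and an amino group, and O9 is the carbonyl oxygen, joined to C1 by a double bond. Both new bonds join an atom of the vinyl hydroperoxide to an atom of formamide. C2-O7 breaks, and the vinyl group, attached through C2, passes from O7 to the carbonyl oxygen through the new bond O9-C2. O7 binds the carbonyl carbon through the new bond C1-O7, and C1-O9 drops to a single bond. At the saddle point the reacting atoms C1, O7, C2 and O9 form a ring of four atoms. In the product C1 bears a hydrogen, the amino group, a hydroperoxy group through O7 and a vinyloxy group through O9. Gas phase, electronic energies, barriers from the separated molecules; the geometries come from B3LYP-D3(BJ)/def2-SVP. 65.8 kcal/mol at B3LYP/def2-SVP, 62.2 kcal/mol at B3LYP-D3(BJ)/def2-SVP: this step's barrier moves by -3.6 kcal/mol between the two. In its class, 102 steps computed alike, the same change comes to -4.5 kcal/mol in the median and to between -6.0 kcal/mol and -3.7 kcal/mol in eight of ten: this step lies over the upper end of that span. Take the barrier at B3LYP/def2-SVP of a next step computed alike and add the median of its class; the barrier at B3LYP-D3(BJ)/def2-SVP should lie within 1.5 kcal/mol of that: it held in eight of ten or more of these steps. Taken as it is, this step's barrier at B3LYP/def2-SVP misses the one at B3LYP-D3(BJ)/def2-SVP by 3.6 kcal/mol; the sum with the median, 61.3 kcal/mol, is 0.9 kcal/mol off, within the allowance; that allowance is the span's longer side from the median: a step can lie beyond the end nearer the median and within the allowance. This step is itself among the 102 steps counted.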